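In `CC(=O)[C:5]([C:10](C)=[O:7])=[C:3]=[O:6].C[CH:9]=[O:8]>>CC(=O)[C:5]1=[C:10](C)[O:7][C@@H:9](C)[O:8][C:3]1=[O:6]` the bonds to be made are O7-C9 and C3-O8. As drawn, from left to right, this step is a [4+2] cycloaddition of an alpha-oxoketene with a carbonyl compound to a 1,3-dioxin-4-one. What has to be broken is one bond each of three double bonds: C9-O8, O7-C10 and C5-C3 each drops to a single bond. On the left stands `CC(=O)[C:5](=[C:3]=[O:6])[C:10](C)=[O:7]`, a ketene in which C3 carries double bonds to O6 and to C5. Two acetyl groups sit on C5, and in one of them C10 bears a methyl group and a double bond to O7. Its partner, `C[CH:9]=[O:8]`, is acetaldehyde, where C9 bears a methyl group, a hydrogen and a double bond to O8. On the right stands `CC(=O)[C:5]1=[C:10](C)[O:7][C@@H:9](C)[O:8][C:3]1=[O:6]`, a single molecule with one ring of six atoms, running C3, C5, C10, O7, C9, O8 and back to C3. In that ring C10-C5 rises to a double bond. C9 now lies between two ring oxygens, still with its methyl group and hydrogen, and it is a stereocentre, drawn in one configuration. C3 is a ring carbonyl carbon with O6 as its oxygen, and the second acetyl group stands on C5.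

Each reaction energy is taken between the separate, relaxed molecules of the two sides; the comparison is of electronic energies in the gas phase; the geometries come from B3LYP-D3(BJ)/def2-SVP and stay the same at both levels. At B3LYP/def2-SVP this step's reaction energy is -28.6 kcal/mol; at B3LYP-D3(BJ)/def2-SVP it is -33.7 kcal/mol, a shift of -5.1 kcal/mol. Over 473 counted steps of this class, the same change of level shifts the reaction energy by -6.1 kcal/mol in the median, by -7.6 kcal/mol to -4.3 kcal/mol in eight of ten; among those counted, this step lies inside that span. For a further step in this class, the reaction energy at B3LYP-D3(BJ)/def2-SVP is estimated as the one at B3LYP/def2-SVP less 6.1 kcal/mol, usually to within 1.8 kcal/mol, that span's farthest reach from its median; the margin is on the shift between the two levels alone, not on how accurate either level is. Worked on this step, -28.6 kcal/mol less 6.1 kcal/mol makes -34.7 kcal/mol, where B3LYP-D3(BJ)/def2-SVP gives -33.7 kcal/mol; the difference, 1.0 kcal/mol, is inside the margin.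

How often such an estimate holds was counted on some computed cases of the class; for further cases it may hold less often.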